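In `O=[c:1]1[o:4][n:8][c:7](-[c:6]2ccccc2-c2ccncc2)[o:5]1>>O=[C:1]=[O:4].c1cc[c:6]([N:8]=[C:7]=[O:5])c(-c2ccncc2)c1`, the ring carbon C7 bears an aryl group through C6, and the ring carbon C1 bears an exocyclic carbonyl oxygen. The step drawn here, read from left to right, is a loss of carbon dioxide from a dioxazolone to an isocyanate (the Lossen type). The reactant `O=[c:1]1[o:4][n:8][c:7](-[c:6]2ccccc2-c2ccncc2)[o:5]1` is a five-membered ring of C1, O4, N8, C7 and O5: two ring carbons, two ring oxygens and one ring nitrogen. O4 links C1 to N8, and O5 links C1 to C7. All three neighbours of C1 are oxygens, while C7 has N8, O5 and C6 as its neighbours. N8 carries no substituent and is bonded to O4 and C7 alone. C6 belongs to a benzene ring, and the ortho carbon next to it carries a pyridine ring, attached through the position para to the pyridine nitrogen. This pyridine ring holds no reacting atom. Three bonds break in the step: C6-C7, N8-O4 and C1-O5. One bond forms: C6-N8. The five-membered ring is opened at two places and gives two fragments, and the aryl group passes from C7 to N8. C7-O5 rises to a double bond, and O4-C1 rises to a double bond. The products are carbon dioxide, `O=[C:1]=[O:4]`, in which C1 bears O4 and its original carbonyl oxygen, and the isocyanate `[O:5]=[C:7]=[N:8][c:6]1ccccc1-c1ccncc1`, in which N8 bears C6 and C7, and C7 bears N8 and O5. Both barriers are electronic energies in the gas phase, counted from the reactant at its lowest located minimum, on geometries from B3LYP-D3(BJ)/def2-SVP. 38.4 kcal/mol at B3LYP/def2-SVP, 38.1 kcal/mol at B3LYP-D3(BJ)/def2-SVP: this step's barrier moves by -0.3 kcal/mol between the two. Its class, 132 steps computed alike, has a median of -0.3 kcal/mol for that change, with eight of ten from -0.5 kcal/mol to -0.1 kcal/mol: this step lies inside that span. Add the class's median to a barrier at B3LYP/def2-SVP: in eight of ten or more of these steps the sum lay within 0.2 kcal/mol of the barrier at B3LYP-D3(BJ)/def2-SVP; on a next step of the class allow for as much. For this step the sum is 38.1 kcal/mol and the barrier at B3LYP-D3(BJ)/def2-SVP 38.1 kcal/mol: 0.0 kcal/mol apart, within the allowance.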